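Which bonds change in this step, and what can its numbers tell me about a further step of its class? Let us read the drawing from the left: `CC[O:8][C@:9]1(CO[Si](C)(C)C)[N:4]=[N:3]1>>CC[O:8][C:9]CO[Si](C)(C)C.[N:4]#[N:3]`. The left side is one molecule, with a three-membered ring of one carbon and two nitrogens. C9 is the ring carbon, and it bears four bonds: one each to N3 and N4 in the ring, one to O8 of an ethoxy group, and one to the methylene carbon of a side chain. That methylene carbon carries an oxygen, and this oxygen carries a trimethylsilyl group. In the ring, N3 and N4 are joined by a double bond. As drawn, from left to right, this step is a loss of dinitrogen from a diazirine to a carbene. The right side holds two separate molecules. One is dinitrogen, in which N3 and N4 are joined by a triple bond. The other is the carbene, in which C9 has two bonds, one to O8 and one to the methylene carbon. The product side joins no pair of atoms that was apart on the left. The two bonds that break are C9-N3 and C9-N4. The two levels differ in how the energy is computed, not in the structures: the geometries are those of B3LYP-D3(BJ)/def2-SVP; a reaction energy is the difference between the separate, relaxed molecules of the two sides; all energies are electronic energies in the gas phase. From B3LYP/def2-SVP to B3LYP-D3(BJ)/def2-SVP this step's reaction energy goes from 0.6 kcal/mol to 4.6 kcal/mol; that is a shift of +4.0 kcal/mol. Within the class, over 107 counted steps, the shift has its median at +3.3 kcal/mol; +2.5 kcal/mol to +4.5 kcal/mol holds eight of ten; this step is among those counted and lies inside that span. For a further step in this class, add 3.3 kcal/mol to the value at B3LYP/def2-SVP, and the result estimates that step's reaction energy at B3LYP-D3(BJ)/def2-SVP, with a margin of 1.2 kcal/mol (how far that span reaches from its median); what the margin covers is the shift's spread among the counted steps, not the error of either level. Applied to this step, the rule turns 0.6 kcal/mol into 3.9 kcal/mol (plus 3.3 kcal/mol); at B3LYP-D3(BJ)/def2-SVP the calculation gives 4.6 kcal/mol, a gap of 0.7 kcal/mol, inside the margin. This step's reaction energy is better taken from ωB97M-V/def2-TZVP, which on the same geometries gives -0.8 kcal/mol. In electronic energy the step then lies too near zero to be called uphill or downhill.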